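`[Rh+2:6]<-1<-2<-3<-4(<-[cH-]5[cH]1[cH]4[cH]3[cH]52)([O:5]C(=[O:3])C)<-[n:2]1c(c2c(C(C)(C)OC2)nc1-c1[cH:4]c[nH]n1)[NH:7]c1n[nH]c2c1cccc2`

A: The organic partner is a pyrimidine held on rhodium through N2, with a pyrazole on the carbon to one side of N2, an indazolyl amine on the carbon to the other side, and a fused oxygen ring carrying two methyl groups. Here is the step: `[Rh+2:6]<-1<-2<-3<-4(<-[cH-]5[cH]1[cH]4[cH]3[cH]52)([O:5]C(=[O:3])C)<-[n:2]1c(c2c(C(C)(C)OC2)nc1-c1[cH:4]c[nH]n1)[NH:7]c1n[nH]c2c1cccc2>>[Rh+2:6]<-1<-2<-3<-45(<-[n:2]6c([NH:7]c7c8ccccc8[nH]n7)c7COC(C)(c7nc6-c6[c:4]5c[nH]n6)C)(<-[O:5]=C(C)[OH:3])<-[cH]5[cH]1[cH-]2[cH]4[cH]35`

B: What happens in it?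

A: As drawn, the step is a metalation of an aromatic carbon by rhodium, with the proton passed to a bound carboxylate. In the drawing Rh6-C4 and H4-O3 form while C4-H4 breaks. At the end Rh6, N2 and C4 belong to one ring with a pyrimidine carbon and a pyrazole carbon, and acetic acid stays on the metal through O5.

B: Where do the numbers come from?

A: Structures and energies were produced by a neural network potential named OrbMol v2.

B: What sits on the metal before the step?

A: At the start Rh6 bears cyclopentadienyl and acetate. At the start C4 is within reach of Rh6, a contact that is not drawn. The start is the form with one carboxylate arm free, and the cost of reaching it from the chelate is left out. The system is a cation with one charge, computed without a counterion.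

B: The forecaster saw the structures, the kind of step and a remark on the starting form, and no number. It read C4 as already side-on to the cationic metal, with O3 free beside H4, and reasoned that much of the organisation had been paid for at the start, leaving a proton transfer through a ring at modest cost. It took C4 for the electron-rich carbon of a pyrazole, ready to donate to the electrophilic metal, and thought its hydrogen fairly acidic once the ring was bound. It judged that the bare cyclopentadienyl ring left the metal open and electrophilic, which pulled the barrier down further, while the new metallacycle and a stabilised start pushed against that. For the whole step it weighed a strong metal-carboxylate pairing given up against a new metal-carbon bond and an oxygen-hydrogen bond, with the acid still attached through O5, and settled on mild exothermicity. At the transition state it pictured the bond from Rh6 to C4 almost formed, and C4-H4 well stretched, with the proton about midway but still nearer carbon.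

A: OrbMol v2 approximates ωB97M-V/def2-TZVPD; a small network taught at this level on similar steps corrected its electronic energies.

B: And the energies?

A: The zero is the starting minimum, in gas-phase electronic energy. The path crosses a barrier that comes to 8.1 kcal/mol. The path started from a single initial conformer. The second minimum sits 6.7 kcal/mol below the first, which leaves 14.8 kcal/mol for the reverse step. The electronic energies contain no zero-point energy, while a hydrogen moves in this step.

B: On the barrier the forecaster offered 9.0 kcal/mol, which is 0.9 kcal/mol too high. On end minus start the forecaster gave -3.0 kcal/mol, which is 3.7 kcal/mol too high.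

A: Rh6-C4 goes from 2.41 Å at the start to 2.15 Å at the saddle point and to 2.02 Å at the end. C4-H4 is 1.08 Å at the start and 1.29 Å in the transition structure. H4-O3 is 1.35 Å at the transition state and 0.99 Å at the end. At the saddle point the angle C4-H4-O3 comes to 173°.

B: The guess for Rh6-C4 at the saddle, 2.20 Å, was 0.05 Å too long. On C4-H4 at the saddle the forecaster said 1.33 Å, which is 0.04 Å too long.

B: What of the other atoms on the metal?

A: At the start Rh6-N2 is 2.10 Å, at the transition state 2.11 Å, at the end 2.12 Å. At the start Rh6-O5 is 2.04 Å, at the saddle point 2.08 Å, at the end 2.14 Å. The angle N2-Rh6-C4 is 78° at the saddle and 78° at the end. The angle O5-Rh6-C4 is 97° in the transition state.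

B: And H7 on the amine nitrogen, beside O5?

A: The contact H7···O5 comes to 2.0 Å at the saddle, against 2.0 Å at the start and 2.4 Å at the end.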